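Take nothing on trust; begin with what the drawing itself shows. The reaction, with its reacting atoms numbered, is `O=[N+]([O-])c1cccc([C:9]([CH:2]=[C:1]=[O:4])=[O:7])c1.C[C:5]#[CH:8]>>C[c:5]1[c:1](=[O:4])[cH:2][c:9](-c2cccc([N+](=O)[O-])c2)[o:7][cH:8]1`. In the alpha-oxoketene, C9 carries a phenyl ring with a nitro group in the meta position, and C9 is double-bonded to O7. Next to C9 stands C2, which bears one hydrogen and is double-bonded to C1; C1 is in turn double-bonded to O4, and it carries no hydrogen. In the alkyne, the triple bond joins C5, which bears the methyl group, to C8, which bears a hydrogen.

As drawn, from left to right, this step is a [4+2] cycloaddition of an alpha-oxoketene with an alkyne to a 4H-pyran-4-one.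

Two bonds form, O7-C8 and C1-C5. The drawing settles which alkyne carbon goes where: C5, with its methyl group, binds C1, and C8, with its hydrogen, binds O7. As drawn, O7-C9 drops to a single bond, C2-C1 drops to a single bond, C5-C8 drops from a triple to a double bond, and C9-C2 rises to a double bond. The new ring of the product has six members, five carbons and one oxygen. The nitro group and the phenyl ring take no part in any drawn change.

The drawing gives no energy and no distance along the way; for those there is only the calculation. Barriers are counted from the complex of the two partners; unless something else is named they are given in electronic energy, in the gas phase, at B3LYP-D3(BJ)/def2-SVP. The bond orders are of Wiberg's kind, in the IAO basis. The path has a single stage.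

Where on that path does the transition state lie? The transition state lies at 34% of the stretch of the path in which the bonds change.

And at that place, how far apart are O7 and C8, and C1 and C5? 34% into the stretch of the path in which the bonds change, the electronic energy at B3LYP-D3(BJ)/def2-SVP in the gas phase stands at 21.0 kcal/mol above the complex of the two partners; O7-C8 is 2.19 Å long (bond order 0.19), C1-C5 is 2.08 Å long (0.34).

How high is that saddle point? The calculation gives a 21.0 kcal/mol barrier in electronic energy above the complex of the two partners at B3LYP-D3(BJ)/def2-SVP in the gas phase, and beside it stands a 27.6 kcal/mol barrier in electronic energy above the complex of the two partners at ωB97M-V/def2-TZVP//B3LYP-D3(BJ)/def2-SVP in the gas phase.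

Over both forming bonds, what share of the change in bond order is made at the transition state? The two forming bonds have made 25% of their change in bond order at the transition state, on average: by that measure (under 40% early, over 60% late) it is early; where it lies on the way, in per cent of the stretch, is another measure.

What do O7-C8 and C1-C5 show once the path has passed the transition state? 98% into the stretch of the path in which the bonds change, the electronic energy at B3LYP-D3(BJ)/def2-SVP in the gas phase stands at 33.6 kcal/mol below the complex of the two partners; O7-C8 is 1.48 Å long (bond order 0.99), C1-C5 is 1.50 Å long (1.00).

At 98% of that stretch the path is not yet at its end: the energy there lies 23.4 kcal/mol above the minimum at the product end of the path. The step comes with a -57.0 kcal/mol reaction energy in electronic energy between the minima at the two ends of the path at B3LYP-D3(BJ)/def2-SVP in the gas phase.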